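Notes to self on furan plus methacrolein. Start with what sits where. In `o1[cH:5][cH:8][cH:6][cH:4]1` the ring oxygen is bonded to both C4 and C5, and each of the four labelled ring carbons carries one hydrogen. In `C[C:2](C=O)=[CH2:9]` the double bond C9-C2 has an unsubstituted methylene end, C9, while C2 carries both a methyl group and the aldehyde group. The product is `C[C@@:2]1(C=O)[C@H:4]2O[C@H:5]([CH:8]=[CH:6]2)[CH2:9]1`.

Reading the drawn structures: C5-C9 forms and C4-C2 forms, two new bonds. C5-C8 drops to a single bond, C6-C4 drops to a single bond, C9-C2 drops to a single bond, and C8-C6 rises to a double bond. The oxygen stays bonded to C4 and C5 and ends up as a bridge in the bicyclic product. C2 becomes a carbon with four carbon neighbours.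

At the saddle point the reacting atoms form a ring of six atoms; its shape is endo, with the aldehyde carbonyl s-cis to the reacting C9-C2 double bond.

Conventions, before any energy: the level is B3LYP-D3(BJ)/def2-SVP in the gas phase and the energies are given in electronic energy, unless something else is named; a barrier is counted from the separated molecules. All structures come from that level, and every other level is a single point on them.

Questions for these notes. How high is the barrier at the geometry's own level? What does each other level give for it? What does each give for the reaction energy? Which way, and by how much, does each differ from the geometry's own level?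

Barriers come next: keeping the structures of the saddle point and of the minima on both sides as B3LYP-D3(BJ)/def2-SVP gave them, the barrier in electronic energy above the separated molecules in the gas phase is 15.8 kcal/mol at B3LYP-D3(BJ)/def2-SVP, 19.1 kcal/mol at M06-2X/6-311+G(d,p), 21.2 kcal/mol at M06-2X/def2-TZVP, 12.7 kcal/mol at PBE0-D3(BJ)/def2-SVP and 21.6 kcal/mol at ωB97M-V/def2-TZVP.

Reaction energies. The geometry's own level yields a -4.4 kcal/mol reaction energy in electronic energy between the separate, relaxed molecules of the two sides at B3LYP-D3(BJ)/def2-SVP in the gas phase. Next on my list is a -8.7 kcal/mol reaction energy in electronic energy between the separate, relaxed molecules of the two sides at M06-2X/6-311+G(d,p)//B3LYP-D3(BJ)/def2-SVP in the gas phase. Then comes a -5.9 kcal/mol reaction energy in electronic energy between the separate, relaxed molecules of the two sides at M06-2X/def2-TZVP//B3LYP-D3(BJ)/def2-SVP in the gas phase. After that I have a -13.6 kcal/mol reaction energy in electronic energy between the separate, relaxed molecules of the two sides at PBE0-D3(BJ)/def2-SVP//B3LYP-D3(BJ)/def2-SVP in the gas phase. The remaining entry is a -9.4 kcal/mol reaction energy in electronic energy between the separate, relaxed molecules of the two sides at ωB97M-V/def2-TZVP//B3LYP-D3(BJ)/def2-SVP in the gas phase.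

Now the shifts, levels in the same order. Set against B3LYP-D3(BJ)/def2-SVP, M06-2X/6-311+G(d,p)//B3LYP-D3(BJ)/def2-SVP raises the barrier, counted from the separated molecules, by 3.3 kcal/mol, both in electronic energy in the gas phase. Set against B3LYP-D3(BJ)/def2-SVP, M06-2X/def2-TZVP//B3LYP-D3(BJ)/def2-SVP raises the barrier, counted from the separated molecules, by 5.4 kcal/mol, both in electronic energy in the gas phase. Set against B3LYP-D3(BJ)/def2-SVP, PBE0-D3(BJ)/def2-SVP//B3LYP-D3(BJ)/def2-SVP lowers the barrier, counted from the separated molecules, by 3.1 kcal/mol, both in electronic energy in the gas phase. Set against B3LYP-D3(BJ)/def2-SVP, ωB97M-V/def2-TZVP//B3LYP-D3(BJ)/def2-SVP raises the barrier, counted from the separated molecules, by 5.8 kcal/mol, both in electronic energy in the gas phase.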